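The forecaster thought of a cycloaddition on seeing the two structures. I follow that line before I look at any number.

I set the players down. Partner A is `Br[c:3]1[cH:5][cH:1]o[cH:2]1`, which bears C1, C2, C3 and C5, and partner B is `[CH2:8]=[C:7](Cl)C(=O)OC`, which bears C7 and C8. The whole change reads `Br[c:3]1[cH:5][cH:1]o[cH:2]1.COC(=O)[C:7](Cl)=[CH2:8]>>COC(=O)[C@@:7]1(Cl)[C@H:1]2O[C@H:2]([C:3](Br)=[CH:5]2)[CH2:8]1`. Partner A is a five-membered ring with one oxygen and a bromine on C3. Partner B is an alkene that carries a chlorine and a methyl ester group on C7, with C8 as a plain methylene end. C1-C7 forms. C2-C8 forms. A new ring closes across the oxygen bridge.

Now the reasoning of the forecaster. The forecaster reasoned that the ester group and the chlorine polarize the alkene. It reasoned that the methylene end would therefore be the electrophilic terminus and would engage the ring carbon most strongly. The forecaster expected the bond at that end to be the shorter of the two at the saddle point. It thought that the other bond, which has to form at the carbon carrying both the chlorine and the ester group, would stay long. The forecaster judged the ring to be a reluctant four-carbon partner, since it would have to give up the stabilization of its cyclic conjugation. It expected the release of energy on the way to the product to be limited, so the barrier should come out neither small nor large. The forecaster pictured both new bonds as still long, and it concluded that the transition state would lie early on the path.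

That is the forecast. I commit to it and go on to the calculation.

Geometry comes at the start. The reacting atoms form a ring of six at the saddle point, which is exo, with the ester carbonyl group s-cis to the C7-C8 double bond. I take the bond at the substituted carbon: the optimised saddle point has C1-C7 at 2.54 Å at the transition state. For this distance, the forecast of 2.55 Å for C1-C7 was 0.01 Å too long, which counts as a hit.

Next the methylene end. Here the structure shows C2-C8 at 1.87 Å. The forecast of 2.12 Å for C2-C8 was 0.25 Å too long.

I check that this is a true saddle point. The vibrational analysis yields a single imaginary frequency of 418i cm-1. Within that mode, C2-C8 makes up 76% of the stretching of the two forming bonds in the imaginary mode.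

How high is the climb? I need a convention for that: barriers are counted from the separated molecules; unless something else is named they are given in electronic energy, in the gas phase, at ωB97M-V/def2-TZVP//B3LYP-D3(BJ)/def2-SVP. I split the climb into its parts: the 18.3 kcal/mol of electronic energy to distort partner A, the 13.5 kcal/mol of electronic energy to distort partner B and the electronic interaction energy of -19.8 kcal/mol between them add up to the barrier of 12.0 kcal/mol in electronic energy above the separated molecules at B3LYP-D3(BJ)/def2-SVP in the gas phase. How does the method weigh in? I step through the methods on one geometry and note a barrier of 15.9 kcal/mol in electronic energy above the separated molecules at B3LYP-D3(BJ)/def2-TZVP//B3LYP-D3(BJ)/def2-SVP in the gas phase. Another functional returns a barrier of 11.9 kcal/mol in electronic energy above the separated molecules at PBE0-D3(BJ)/def2-TZVP//B3LYP-D3(BJ)/def2-SVP in the gas phase. The reference method then has a barrier of 17.6 kcal/mol in electronic energy above the separated molecules at ωB97M-V/def2-TZVP//B3LYP-D3(BJ)/def2-SVP in the gas phase. On the height, the blind forecast of 17.0 kcal/mol for the barrier in electronic energy above the separated molecules at ωB97M-V/def2-TZVP//B3LYP-D3(BJ)/def2-SVP in the gas phase was 0.6 kcal/mol too low, which counts as a hit.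

What lies on the far side? From the same method comes a reaction energy in electronic energy between the separate, relaxed molecules of the two sides at ωB97M-V/def2-TZVP//B3LYP-D3(BJ)/def2-SVP in the gas phase that comes to -17.2 kcal/mol.

One question is left. How far along the path does the saddle point stand? I need a measure for that. A word on terms: by bond order is meant the Wiberg bond order in the IAO basis, by charge the IAO charge, at B3LYP-D3(BJ)/def2-SVP. Bond by bond, C1-C7 stands at 24% of its change in bond order at the transition state, and C2-C8 stands at 60% of its change in bond order. On average the two forming bonds stand at 42% of their change in bond order. As to where that places the saddle point, the blind forecast that the transition state would be early does not hold: this is a central transition state.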